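`Brc1ccc([CH2:5][OH:7])cc1.C/[CH:9]=[N:8]/C`

Bonds to make: H5-C9 and H7-N8; bonds to break: H5-C5 and O7-H7, all in this reaction: `Brc1ccc([CH2:5][OH:7])cc1.C/[CH:9]=[N:8]/C>>Brc1ccc([CH:5]=[O:7])cc1.C[CH2:9][NH:8]C`. As drawn, from left to right, this step is an uncatalysed transfer of two hydrogens from an alcohol to an imine.

Taking the molecules in turn. The alcohol is `[OH:7][CH2:5]c1ccc(Br)cc1`: a six-membered benzene ring with bromine on one ring carbon and, on the ring carbon opposite, the carbinol carbon C5. C5 carries O7, H5 and one further hydrogen that stays where it is in this step. O7 carries H7 and nothing else. The imine is `C/[CH:9]=[N:8]/C`: C9 carries a methyl group and one hydrogen of its own and is double-bonded to N8, and N8 carries a second methyl group and, as drawn, no hydrogen. The two hydrogens that leave the alcohol end up on different atoms of the imine: H5, on carbon, passes from C5 to C9, and H7, on oxygen, passes from O7 to N8. The two atoms giving up hydrogen, C5 and O7, are neighbours, and so are the two taking it up, C9 and N8. No bond to the bromine, the ring carbons or the two methyl groups changes.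

New in the products: C5-O7 rises to a double bond, giving the aldehyde `[O:7]=[CH:5]c1ccc(Br)cc1`, with C5 now bearing the ring, O7 and one hydrogen. C9-N8 drops to a single bond, giving `C[CH2:9][NH:8]C`, ethylmethylamine, with C9 now a methylene carbon bearing the former H5 and N8 an amine nitrogen bearing H7.

On geometries from B3LYP-D3(BJ)/def2-SVP throughout: electronic energies in the gas phase, with barriers from the separated molecules. At M06-2X/def2-TZVP this step's barrier is 26.6 kcal/mol, at ωB97M-V/def2-TZVP 26.5 kcal/mol: a move by -0.1 kcal/mol. Eight of ten of the 50 steps of its class computed alike show a move between -0.7 kcal/mol and +0.2 kcal/mol, with a median of -0.2 kcal/mol: this step lies inside that span. The class's median move, -0.2 kcal/mol, is small: what counts on a next step of this class computed alike is the allowance: the barrier at M06-2X/def2-TZVP with the median added came within 0.5 kcal/mol of the barrier at ωB97M-V/def2-TZVP in eight of ten or more of these steps. This step's own sum, 26.4 kcal/mol, misses its barrier at ωB97M-V/def2-TZVP by 0.1 kcal/mol: within the allowance; with nothing added the two barriers lie 0.1 kcal/mol apart; this step is one of the 50 steps counted.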